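Let us start with what has to happen to `O=[C:1]1[CH2:2][CH:8]=[C:7](c2cccc(F)c2)[CH2:3][O:4]1`. Two bonds have to break, C2-C1 and C3-O4. O4-C1 rises to a double bond, and that leaves `O=[C:1]=[O:4]`. On the rest of the skeleton, C2-C8 and C7-C3 each rise to a double bond, C8-C7 drops to a single bond, and what remains is `[CH2:2]=[CH:8][C:7](=[CH2:3])c1cccc(F)c1`. As drawn, the reactant is a six-membered ring of C1, C2, C8, C7, C3 and O4, and C7 carries the fluorinated aryl ring.

We have one saddle point for this step. It was optimised, along with the minima on both sides, at B3LYP-D3(BJ)/def2-SVP in the gas phase, and every other level is a single point on those geometries. So we have some open questions. How high is the barrier at the level of the optimisation? What does each of the other levels give? And how far does each number stand from the first one?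

One convention before we write any energy: unless something else is named, an energy here is an electronic energy at B3LYP-D3(BJ)/def2-SVP in the gas phase, and a barrier is counted from the reactant at its lowest located minimum. For our saddle point, the calculation gives a barrier in electronic energy above the reactant at its lowest located minimum at B3LYP-D3(BJ)/def2-SVP in the gas phase that comes to 41.3 kcal/mol. Changing the basis set on those same geometries, we come to a barrier in electronic energy above the reactant at its lowest located minimum at B3LYP-D3(BJ)/def2-TZVP//B3LYP-D3(BJ)/def2-SVP in the gas phase that comes to 38.1 kcal/mol. Next we stay with that basis set and change the functional, and we arrive at a barrier in electronic energy above the reactant at its lowest located minimum at PBE0-D3(BJ)/def2-TZVP//B3LYP-D3(BJ)/def2-SVP in the gas phase that comes to 44.0 kcal/mol. Then we go back to the basis set of the optimisation with a third functional, and there we find a barrier in electronic energy above the reactant at its lowest located minimum at ωB97X-D/def2-SVP//B3LYP-D3(BJ)/def2-SVP in the gas phase that comes to 48.7 kcal/mol.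

Now the two ends of the step, in the same sequence. We begin with a reaction energy of 3.3 kcal/mol in electronic energy between the separate, relaxed molecules of the two sides at B3LYP-D3(BJ)/def2-SVP in the gas phase. The second level on the board carries a reaction energy of -3.2 kcal/mol in electronic energy between the separate, relaxed molecules of the two sides at B3LYP-D3(BJ)/def2-TZVP//B3LYP-D3(BJ)/def2-SVP in the gas phase. The third brings a reaction energy of 5.5 kcal/mol in electronic energy between the separate, relaxed molecules of the two sides at PBE0-D3(BJ)/def2-TZVP//B3LYP-D3(BJ)/def2-SVP in the gas phase. The fourth brings a reaction energy of 6.6 kcal/mol in electronic energy between the separate, relaxed molecules of the two sides at ωB97X-D/def2-SVP//B3LYP-D3(BJ)/def2-SVP in the gas phase.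

Let us now set each of the other levels against the level of the optimisation. Taking the basis set change, in electronic energy in the gas phase, the change from B3LYP-D3(BJ)/def2-SVP to B3LYP-D3(BJ)/def2-TZVP//B3LYP-D3(BJ)/def2-SVP lowers the barrier, counted from the reactant at its lowest located minimum, by 3.2 kcal/mol. Turning to the next level, in electronic energy in the gas phase, the change from B3LYP-D3(BJ)/def2-SVP to PBE0-D3(BJ)/def2-TZVP//B3LYP-D3(BJ)/def2-SVP raises the barrier, counted from the reactant at its lowest located minimum, by 2.6 kcal/mol. And for the remaining level, in electronic energy in the gas phase, the change from B3LYP-D3(BJ)/def2-SVP to ωB97X-D/def2-SVP//B3LYP-D3(BJ)/def2-SVP raises the barrier, counted from the reactant at its lowest located minimum, by 7.4 kcal/mol. Outside that comparison, for steps of this kind ωB97M-V/def2-TZVP puts the reaction energy about 6 kcal/mol higher than B3LYP-D3(BJ)/def2-TZVP does, which would make it about +3 kcal/mol for this step. Whether the step is uphill or downhill therefore depends on the level. ωB97M-V/def2-TZVP also gives this step a barrier of 46.2 kcal/mol.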